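The drawing: `CC(=O)[C@@H:3]([O:6][C:4](C)=[O:8])[CH2:9]c1ccccc1>>C[C:4]([OH:8])=[O:6].CC(=O)/[CH:3]=[CH:9]/c1ccccc1`.

The forecaster pictured one cyclic event on seeing it, with the acetate reaching across to take a hydrogen from the neighbouring carbon.

As drawn, from left to right, this step is an ester pyrolysis (syn elimination of an acid from a carboxylic or carbonic ester).

Start with what the left side plainly shows. C3 carries the acetyl group, the acetate oxygen O6 and the carbon C9, and C9 bears the phenyl ring and H9. O6 is joined to C4, and C4 bears the carbonyl oxygen O8. On the right stand acetic acid and an enone. H9-O8 forms, H9-C9 breaks and C3-O6 breaks, so the acetate leaves as the acid and C9-C3 rises to a double bond. Inside the acetate, O6-C4 gains double-bond character and C4-O8 drops to a single bond. The atoms C3, O6, C4, O8, H9 and C9 make up a ring of six atoms at the transition state. The path taken here is s-cis: the acetyl carbonyl has its oxygen on the same side of its bond to C3 as the forming double bond C9-C3.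

The forecaster reasoned that the phenyl group on C9 would make H9 easy to move. It thought the acetyl group on C3 would be poor at carrying positive charge. The forecaster concluded that O6 would be slow to leave. C3-O6 should then be stretched but still clearly interacting at the transition state, and H9 should be moving over to O8. The forecaster argued that both groups would stabilise the new alkene through conjugation, and that part of this gain would be felt at the transition state. The barrier should therefore sit below that of a plain alkyl acetate. It expected a central transition state.

Now the calculation. The path runs in one stage, and the saddle point comes with a single imaginary frequency of 1225i cm-1. Inside that mode, H9-O8 makes up 51% of the stretching of the three forming and breaking bonds in the imaginary mode, H9-C9 makes up 47% of the stretching of the three forming and breaking bonds in the imaginary mode, and C3-O6 makes up 2% of the stretching of the three forming and breaking bonds in the imaginary mode.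

The bond holding the acetate oxygen is the next thing to look at. The reactant holds C3-O6 measuring 1.44 Å at the reactant end of the path, and the saddle point has C3-O6 measuring 1.95 Å at the transition state. The forecast of 1.98 Å for C3-O6 is 0.03 Å longer than the calculated value and counts as a hit.

The bond that gives up the hydrogen is a separate question. Here the path offers H9-C9 measuring 1.10 Å at the reactant end of the path, then H9-C9 measuring 1.29 Å at the transition state. At the receiving end, the acid has H9-O8 measuring 0.97 Å at the product end of the path, while the saddle point has H9-O8 measuring 1.34 Å at the transition state. The forecast of 1.27 Å for H9-O8 is 0.07 Å shorter than the calculated value and counts as a hit.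

The next question is how high the climb is and what the overall balance comes to. Unless something else is named, an energy here is an electronic energy with zero-point energy at M06-2X/def2-TZVP on geometries from B3LYP-D3(BJ)/def2-SVP in the gas phase, and a barrier is counted from the minimum at the reactant end of the path. For the overall balance the calculation has a 1.8 kcal/mol reaction energy in electronic energy with zero-point energy between the minima at the two ends of the path at M06-2X/def2-TZVP//B3LYP-D3(BJ)/def2-SVP in the gas phase. For the step itself it arrives at a barrier of 45.0 kcal/mol in electronic energy with zero-point energy above the minimum at the reactant end of the path at M06-2X/def2-TZVP//B3LYP-D3(BJ)/def2-SVP in the gas phase. The blind forecast of 36.0 kcal/mol for the barrier in electronic energy with zero-point energy above the minimum at the reactant end of the path at M06-2X/def2-TZVP//B3LYP-D3(BJ)/def2-SVP in the gas phase lies 9.0 kcal/mol under the calculated value.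

What remains is the look of the saddle point. By bond order is meant the Wiberg bond order in the IAO basis, by charge the IAO charge, at B3LYP-D3(BJ)/def2-SVP. The saddle point carries H9-O8 with a bond order of 0.34 at the transition state, H9-C9 with a bond order of 0.47 and C3-O6 with a bond order of 0.40. Around the rest of the ring sit C9-C3 with a bond order of 1.29, O6-C4 with a bond order of 1.38 and C4-O8 with a bond order of 1.47.

Charges can be followed round the ring as well. H9 has 0.15 e on H9 at the reactant end of the path, then 0.28 e on H9 at the transition state. For O6 the pair is -0.35 e on O6 at the reactant end of the path and -0.47 e on O6 at the transition state. For O8 it is -0.45 e on O8 at the reactant end of the path and -0.45 e on O8 at the transition state.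

Counted as progress, H9-O8 has covered 41% of the way to its product bond order, H9-C9 has covered 49% of the way to its product bond order, and C3-O6 has covered 56% of the way to its product bond order. On average the three forming and breaking bonds stand at 49% of their change in bond order. The calculation also assigns a synchronicity of 0.92 at the transition state. The blind forecast that the transition state would be central holds: this is a central transition state.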